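On the ring of `CO[C:2]1=[C:3](OC(C)(C)C)[CH2:8][S:7](=O)(=O)[CH2:4]1` a methoxy group sits on C2 and a tert-butoxy group on C3, the two carbons of the ring double bond. C2 is joined to C4 and C3 is joined to C8. These two methylene carbons flank the sulfonyl sulfur S7, and neither carries an alkoxy group. The step as drawn is `CO[C:2]1=[C:3](OC(C)(C)C)[CH2:8][S:7](=O)(=O)[CH2:4]1>>CO[C:2]([C:3](OC(C)(C)C)=[CH2:8])=[CH2:4].O=[S:7]=O`. As drawn, from left to right, this step is a cheletropic loss of sulfur dioxide from a 3-sulfolene to a diene. The bonds C4-S7 and C8-S7 break, and the sulfur leaves with its two oxygens as `O=S=O`. C8-C3 rises to a double bond, C2-C4 rises to a double bond and C3-C2 drops to a single bond. What remains is the diene `C=C(OC)C(=C)OC(C)(C)C`.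

From the structures one would expect the two alkoxy groups to place the barrier somewhat below that of the unsubstituted ring. The forecaster reasoned that these donors sat away from the atoms whose bonds break and would have a limited electronic effect. It expected the tert-butoxy group to gain room as the ring opened, and that gain should lower the barrier further. The forecaster reasoned that the electronic reaction energy would stay uphill because an entropic driving force does not enter it; the donors and the gained room should bring it toward thermoneutral.

One saddle point can carry several barriers, each correct for its own kind of energy. Barriers are counted from the reactant at its lowest located minimum; unless something else is named they are given in electronic energy, in the gas phase, at ωB97M-V/def2-TZVP//B3LYP-D3(BJ)/def2-SVP. The saddle point stands at a barrier of 32.1 kcal/mol in electronic energy above the reactant at its lowest located minimum at ωB97M-V/def2-TZVP//B3LYP-D3(BJ)/def2-SVP in the gas phase. The blind forecast of 32.0 kcal/mol for the barrier in electronic energy above the reactant at its lowest located minimum at ωB97M-V/def2-TZVP//B3LYP-D3(BJ)/def2-SVP in the gas phase was 0.1 kcal/mol too low, which counts as a hit.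

Zero-point energy is the vibrational energy that a molecule retains even in its lowest vibrational state. With this term included, the calculation arrives at a barrier of 30.1 kcal/mol in electronic energy with zero-point energy above the reactant at its lowest located minimum at ωB97M-V/def2-TZVP//B3LYP-D3(BJ)/def2-SVP in the gas phase. Enthalpy comes next, with a barrier of 30.3 kcal/mol in enthalpy above the reactant at its lowest located minimum at ωB97M-V/def2-TZVP//B3LYP-D3(BJ)/def2-SVP in the gas phase. The step to free energy gives a barrier of 29.6 kcal/mol in free energy (harmonic, 1 atm) above the reactant at its lowest located minimum at ωB97M-V/def2-TZVP//B3LYP-D3(BJ)/def2-SVP in the gas phase. The molar standard state goes with a barrier of 29.6 kcal/mol in free energy (harmonic, 1 M) above the reactant at its lowest located minimum at ωB97M-V/def2-TZVP//B3LYP-D3(BJ)/def2-SVP in the gas phase. A separate treatment of the low modes yields a barrier of 29.8 kcal/mol in free energy (low modes after Grimme, 1 atm) above the reactant at its lowest located minimum at ωB97M-V/def2-TZVP//B3LYP-D3(BJ)/def2-SVP in the gas phase. Combined with the molar standard state, that treatment yields a barrier of 29.8 kcal/mol in free energy (low modes after Grimme, 1 M) above the reactant at its lowest located minimum at ωB97M-V/def2-TZVP//B3LYP-D3(BJ)/def2-SVP in the gas phase.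

Where does the step lead once the saddle point is passed? Its end points have a reaction energy in electronic energy between the minima at the two ends of the path at B3LYP-D3(BJ)/def2-SVP in the gas phase that comes to -5.4 kcal/mol. They also have a reaction energy in electronic energy between the minima at the two ends of the path at ωB97M-V/def2-TZVP//B3LYP-D3(BJ)/def2-SVP in the gas phase that comes to 7.9 kcal/mol. The separated molecules show a reaction energy in electronic energy between the separate, relaxed molecules of the two sides at ωB97M-V/def2-TZVP//B3LYP-D3(BJ)/def2-SVP in the gas phase that comes to 12.9 kcal/mol. The blind forecast of 6.0 kcal/mol for the reaction energy in electronic energy between the separate, relaxed molecules of the two sides at ωB97M-V/def2-TZVP//B3LYP-D3(BJ)/def2-SVP in the gas phase was 6.9 kcal/mol too low.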